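The question is how the step `COC(OC)/[CH:8]=[CH:2]/[C:9](C)(C)[O:1][C:5]#[N:7]>>COC(OC)[C@H:8]([CH:2]=[C:9](C)C)[N:7]=[C:5]=[O:1]` runs, in what sequence its bonds change and how high its barrier is.

C9 carries two methyl groups and the oxygen O1. O1 leads on to C5, the carbon of the cyano group, and that group ends in N7. At the other end of the chain, C8 carries one hydrogen and the dimethoxymethyl group, and it is doubly bonded to C2. C2 carries one hydrogen and links C8 to C9. Comparing the two sides as drawn, N7-C8 forms and O1-C9 breaks, while C2-C8 drops to a single bond, C5-N7 drops to a double bond, and C9-C2 and O1-C5 rise to double bonds. The atoms N7, C5, O1, C9, C2 and C8 make up the ring of six atoms at the transition state.

The step drawn here, read from left to right, is a [3,3]-sigmatropic rearrangement of an allylic cyanate or thiocyanate to an isocyanate or isothiocyanate.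

The forecaster reasoned that the isocyanate would be considerably more stable than the cyanate, and that the transition state should come early. It reasoned that the tertiary carbon C9 would let O1-C9 stretch cheaply and change first. The forecaster expected the dimethoxymethyl group on C8 to make N7-C8 form later. The forecaster argued that the cumulated isocyanate and the tertiary carbon should lower the cost of the climb. A single saddle point with no intermediate should make the path one stage.

For the calculation, energies are given in electronic energy at B3LYP-D3(BJ)/def2-SVP in the gas phase and a barrier is counted from the minimum at the reactant end of the path, unless something else is named. In the same way, the charges are IAO charges and the bond orders are of Wiberg's kind, in the IAO basis.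

Look at N7-C8 and O1-C9: the point at 1% of the stretch of the path in which the bonds change has an electronic energy at B3LYP-D3(BJ)/def2-SVP in the gas phase of 4.4 kcal/mol above the minimum at the reactant end of the path, with 2.85 Å for N7-C8 (bond order 0.02), 1.58 Å for O1-C9 (0.72).

Where does the transition state lie on this stretch? 38% of the stretch of the path in which the bonds change lies before the transition state. On its place along the way: the blind forecast that the transition state would be early does not hold: early or late is judged here by the bond orders: on average the two forming and breaking bonds have come 42% of their way at the transition state (early under 40%, late over 60%), which makes it central; the place on the way, in per cent of the stretch, is a second measure.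

How high is the climb? The calculation arrives at a barrier that comes to 16.2 kcal/mol in electronic energy above the minimum at the reactant end of the path at ωB97M-V/def2-TZVP//B3LYP-D3(BJ)/def2-SVP in the gas phase. The path itself has a barrier that comes to 10.1 kcal/mol in electronic energy above the minimum at the reactant end of the path at B3LYP-D3(BJ)/def2-SVP in the gas phase. The blind forecast of 19.0 kcal/mol for the barrier in electronic energy above the minimum at the reactant end of the path at B3LYP-D3(BJ)/def2-SVP in the gas phase turned out 8.9 kcal/mol too high.

Do the two bonds change together or one after the other? The blind forecast that O1-C9 would change before N7-C8 along the path holds: along the path N7-C8 lags behind O1-C9. In figures, O1-C9 has made half of its change by 24% of the stretch of the path in which the bonds change. For the new bond, N7-C8 has made half of its change by 70% of that stretch. The blind forecast that the path would run in one stage holds: along the path the bonds change in one stage.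

Turn again to N7-C8 and O1-C9: the point at 98% of the stretch of the path in which the bonds change has an electronic energy at B3LYP-D3(BJ)/def2-SVP in the gas phase of 13.2 kcal/mol below the minimum at the reactant end of the path, with 1.55 Å for N7-C8 (bond order 0.86), 2.74 Å for O1-C9 (0.01).

From the point at 98% of that stretch the energy has 15.3 kcal/mol yet to fall to the minimum at the product end of the path. The step has a -28.5 kcal/mol reaction energy in electronic energy between the minima at the two ends of the path at B3LYP-D3(BJ)/def2-SVP in the gas phase.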